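Question: which bonds change in this step, how far does its barrier differ between two kinds of calculation, and what does that allow for a next step of its class?

In the reactant `CC(C)C[S@@:7](=O)[O:8][CH2:5][CH:2]=[CH2:1]`, S7 bears an isobutyl group through its methylene carbon, a doubly bonded oxygen and the singly bonded O8. O8 carries the allyl group: C5 is the methylene carbon bonded to O8, C2 is the methine carbon, and C1 is the terminal methylene carbon of the double bond between C1 and C2. The product is `CC(C)C[S@:7](=O)([CH2:1][CH:2]=[CH2:5])=[O:8]`. The step drawn here, read from left to right, is a [2,3] rearrangement of an allyl sulfinate to an allyl sulfone.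

The step breaks C5-O8 and forms C1-S7 as a new bond. At the saddle point, the reacting atoms S7, O8, C5, C2 and C1 form a ring of five atoms. C1-C2 drops to a single bond and C2-C5 rises to a double bond, and C5 is now the terminal methylene carbon. O8-S7 rises to a double bond, and S7 now bears O8, the other doubly bonded oxygen, the isobutyl group and C1.

Barriers from the reactant at its lowest located minimum, in electronic energy, in the gas phase, on geometries optimised at B3LYP-D3(BJ)/def2-SVP. -1.1 kcal/mol: by so much this step's barrier moves from B3LYP/def2-SVP, 35.4 kcal/mol, to B3LYP-D3(BJ)/def2-SVP, 34.3 kcal/mol. Among the 38 steps of its class computed alike the median move is -1.1 kcal/mol; between -2.2 kcal/mol and -0.3 kcal/mol lie eight of ten: this step lies inside that span. What carries over to a next step computed alike is the barrier at B3LYP/def2-SVP plus the class's median, with an allowance of 1.1 kcal/mol, as an estimate of the barrier at B3LYP-D3(BJ)/def2-SVP: in the class itself that held for eight of ten or more of the steps. If nothing is added, this step's barrier at B3LYP/def2-SVP is 1.1 kcal/mol off the one at B3LYP-D3(BJ)/def2-SVP; adding the median gives 34.3 kcal/mol and leaves 0.0 kcal/mol: within the allowance. This step does not belong to the 38 steps counted.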